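`C=C[N:2]=[N+:4]=[N-:1].CC(=O)N(C)C[C:9]#[CH:8]>>C=C[n:2]1[n:4][n:1][c:9](CN(C)C(C)=O)[cH:8]1`

`C=C[N:2]=[N+:4]=[N-:1].CC(=O)OCC[C:9]#[CH:8]>>C=C[n:2]1[n:4][n:1][c:9](CCOC(C)=O)[cH:8]1`

The two reactions drawn here belong to one class: read from left to right, each is a 1,3-dipolar cycloaddition of an azide to an alkyne.

The acetyl(methyl)amino member and the acetoxymethyl member share the same azide, vinyl azide. Its nitrogen chain runs from N2, which bears the vinyl group, through N4, with the formal positive charge, to the terminal N1, with the formal negative charge. The partner in each member is a terminal alkyne: C8 carries the hydrogen, C9 carries the side chain, and C8-C9 is drawn as a triple bond. In both reactions two bonds form, N2-C8 and N1-C9, and no bond is drawn as breaking: N4-N1 and C8-C9 remain as ring bonds of the product. Each side chain starts with a methylene on C9, and the one group changed stands on that methylene. In the acetyl(methyl)amino member it is the acetyl(methyl)amino group, attached through its nitrogen; in the acetoxymethyl member it is the acetoxymethyl group, attached through its carbon. This group stands on neither C8 nor C9, but one carbon removed from C9. Each product is a triazole, a five-membered ring of three adjacent nitrogen atoms and two carbon atoms. The vinyl group stands on N2, the ring hydrogen on C8 and the intact side chain on C9.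

The geometries come from B3LYP-D3(BJ)/def2-SVP for both levels; the numbers compared are electronic energies in the gas phase; gaps of 1.0 kcal/mol or less are left uncalled; either member's barrier starts from the separated molecules. At M06-2X/def2-TZVP the barrier is 21.6 kcal/mol for the acetyl(methyl)amino member and 23.4 kcal/mol for the acetoxymethyl member; the gap is 1.8 kcal/mol, and the lower barrier is the acetyl(methyl)amino member's. The acetyl(methyl)amino member's barrier stands at 19.0 kcal/mol and the acetoxymethyl member's at 20.6 kcal/mol at ωB97M-V/def2-TZVP: the two lie 1.6 kcal/mol apart, and the acetyl(methyl)amino member has the lower barrier. Going from M06-2X/def2-TZVP to ωB97M-V/def2-TZVP, the barrier of the acetyl(methyl)amino member moves by -2.6 kcal/mol, that of the acetoxymethyl member by -2.8 kcal/mol; the acetoxymethyl member's barrier less the acetyl(methyl)amino member's makes a gap of +1.8 kcal/mol before the change and of +1.6 kcal/mol after, a move of 0.2 kcal/mol. With 420 pairs of 327 reactions of this class counted, 2.6 kcal/mol is the median size of a barrier's move and 0.1 kcal/mol that of a gap's; eight of ten gaps move by 0.3 kcal/mol or less; 229 of the pairs have a gap that is called at M06-2X/def2-TZVP: at ωB97M-V/def2-TZVP the order is kept in 217 of these, turned round in none and too close to call in 12; the count holds this pair too. Turning to a further pair of the class, carry the gap over from M06-2X/def2-TZVP to ωB97M-V/def2-TZVP unchanged and allow 0.3 kcal/mol, which covers eight cases of ten; against a gap's 0.1 kcal/mol, a barrier's own median move is 2.6 kcal/mol: twice as much or more; the 0.3 kcal/mol comes from the spread of the gaps' moves and holds nothing of the error of either level. With 0.2 kcal/mol, the move of this pair's gap lies within the 0.3 kcal/mol that eight of ten keep; the pair's order holds: the acetyl(methyl)amino member has the lower barrier at M06-2X/def2-TZVP and at ωB97M-V/def2-TZVP.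

How often such an estimate holds was counted on some computed cases of the class; for further cases it may hold less often.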